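`CC(C)O/[CH:1]=[CH:2]/[CH2:5][O:3][C:8]#[N:4]`

Six atoms make up the ring at the saddle point of this step: C1, C2, C5, O3, C8 and N4. The reaction as drawn is `CC(C)O/[CH:1]=[CH:2]/[CH2:5][O:3][C:8]#[N:4]>>CC(C)O[C@H:1]([CH:2]=[CH2:5])[N:4]=[C:8]=[O:3]`.

What does the reactant hold? Along its chain, an isopropoxy group stands on C1, C1 carries a double bond to C2, C2 is joined to the methylene carbon C5, and C5 is bound to the oxygen O3. O3 in turn bears C8, the carbon of a cyano group whose nitrogen is N4. The whole is an open chain, an allylic cyanate with an ether oxygen on the far alkene carbon.

What does the product hold? It has the same atoms in a new order, and it is an open chain as well. C1 still bears the isopropoxy group, but it is now a stereocentre and carries N4. C2 and C5 have become a vinyl group on C1, and N4, C8 and O3 stand in a row as an isocyanate group.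

Which bonds have to change? One bond forms, N4-C1, and one breaks, O3-C5. Four further bonds change their order. C2-C1 drops to a single bond and C5-C2 rises to a double bond, so the alkene has shifted along the three-carbon unit. C8-O3 rises to a double bond, and the triple bond N4-C8 becomes a double bond. The three-carbon unit has thus changed its point of attachment from C5 to C1, and the other unit from its oxygen end to its nitrogen end. No bond of the isopropoxy group stands among those that change.

How high is the barrier over this saddle point? Each number in a solvent rests on single points at the gas-phase geometries, in electronic energy at B3LYP-D3(BJ)/def2-SVP, and is set against the gas phase; the barrier is counted from the minimum at the reactant end of the path; up to 0.5 kcal/mol counts as about the same. The calculation gives the step a barrier of 6.6 kcal/mol in the gas phase.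

Acetonitrile lowers the barrier by 2.8 kcal/mol in the conductor-like model and lowers it by 3.1 kcal/mol in SMD. Toluene lowers the barrier by 1.5 kcal/mol in the conductor-like model and lowers it by 1.6 kcal/mol in SMD. Acetonitrile leaves the barrier 1.3 kcal/mol below where toluene leaves it, both in the conductor-like model.

What happens at the reacting atoms themselves? The charges are IAO charges. The labelled atoms, as drawn, are C1, C2 and C5 of the three-carbon unit and O3, C8 and N4 of the cyanate group, and at them N4-C1 forms, O3-C5 breaks, and C2-C1, C5-C2, C8-O3 and N4-C8 change their bond order. Signs aside, the labelled atoms bear 0.39 e more charge at the transition state than at the reactant end of the path. Of every 100 steps computed alike whose labelled atoms bear over 0.10 e more charge, signs aside, at the transition state, acetonitrile in the conductor-like model lowers the barrier in 71, leaves it about the same in 20 and raises it in 9: this step is one of the 71 with the lower barrier; in SMD acetonitrile lowers this step's barrier.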